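`C[C:6]#[N+:5][N-:7]/[CH:9]=[N:4]/c1ccccc1F`

Notes to self on this ring closure. C6 carries a methyl group and has a triple bond to N5, which bears the formal plus charge. N7, bonded to N5, bears the formal minus charge. N7 is bonded to C9, a carbon with one hydrogen, and C9 is double-bonded to N4, which carries an ortho-fluorophenyl group.

The reaction as drawn: `C[C:6]#[N+:5][N-:7]/[CH:9]=[N:4]/c1ccccc1F>>C[c:6]1[n:5][n:7][cH:9][n:4]1-c1ccccc1F`.

The step drawn here, read from left to right, is a ring closure of an N-imidoyl nitrile imine to a 4H-1,2,4-triazole.

Walk along the chain C6, N5, N7, C9, N4: the new bond C6-N4 joins its two ends, so the product has a five-membered ring. The methyl group stays on C6 and the fluorophenyl group stays on N4. In the product N5 and N7 stand side by side in the ring, and C9 keeps its hydrogen.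

The saddle point and the minima on both sides were optimised at B3LYP-D3(BJ)/def2-SVP, and every other level in these notes is a single point on those geometries. How high is the barrier to this closure? What does the reaction energy come to? How far do those numbers differ from level to level?

Energies are given in electronic energy at B3LYP-D3(BJ)/def2-SVP in the gas phase and a barrier is counted from the reactant at its lowest located minimum, unless something else is named. The calculation gives the closure a 4.2 kcal/mol barrier above the reactant at its lowest located minimum, in electronic energy at B3LYP-D3(BJ)/def2-SVP in the gas phase. The step as a whole comes with a -48.9 kcal/mol reaction energy between the reactant and the product, each at its lowest located minimum, in electronic energy at B3LYP-D3(BJ)/def2-SVP in the gas phase.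

Now the single points, starting with M06-2X/6-311+G(d,p). The closure has a 4.4 kcal/mol barrier above the reactant at its lowest located minimum, in electronic energy at M06-2X/6-311+G(d,p)//B3LYP-D3(BJ)/def2-SVP in the gas phase. For the whole step the entry is a -53.5 kcal/mol reaction energy between the reactant and the product, each at its lowest located minimum, in electronic energy at M06-2X/6-311+G(d,p)//B3LYP-D3(BJ)/def2-SVP in the gas phase. Set against B3LYP-D3(BJ)/def2-SVP, M06-2X/6-311+G(d,p)//B3LYP-D3(BJ)/def2-SVP moves the barrier, counted from the reactant at its lowest located minimum, by 0.2 kcal/mol: the two values count as about the same; both barriers are in electronic energy in the gas phase.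

Staying with that basis set, the next level is ωB97X-D/6-311+G(d,p). Here the closure has a 3.7 kcal/mol barrier above the reactant at its lowest located minimum, in electronic energy at ωB97X-D/6-311+G(d,p)//B3LYP-D3(BJ)/def2-SVP in the gas phase. The step comes with a -55.3 kcal/mol reaction energy between the reactant and the product, each at its lowest located minimum, in electronic energy at ωB97X-D/6-311+G(d,p)//B3LYP-D3(BJ)/def2-SVP in the gas phase. Set against B3LYP-D3(BJ)/def2-SVP, ωB97X-D/6-311+G(d,p)//B3LYP-D3(BJ)/def2-SVP moves the barrier, counted from the reactant at its lowest located minimum, by 0.5 kcal/mol: the two values count as about the same; both barriers are in electronic energy in the gas phase.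

Last on my list, the closure has a 4.3 kcal/mol barrier above the reactant at its lowest located minimum, in electronic energy at ωB97X-D/def2-SVP//B3LYP-D3(BJ)/def2-SVP in the gas phase. For the step I note a -56.0 kcal/mol reaction energy between the reactant and the product, each at its lowest located minimum, in electronic energy at ωB97X-D/def2-SVP//B3LYP-D3(BJ)/def2-SVP in the gas phase. Set against B3LYP-D3(BJ)/def2-SVP, ωB97X-D/def2-SVP//B3LYP-D3(BJ)/def2-SVP moves the barrier, counted from the reactant at its lowest located minimum, by 0.1 kcal/mol: the two values count as about the same; both barriers are in electronic energy in the gas phase.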